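`[CH:1]#[N+:8][S-:5].CC[C:9](C(C)(C)C)=[O:6]`

Ethyl and tert-butyl groups sit on the carbonyl carbon C9, and a single hydrogen sits on C1, in the reaction `[CH:1]#[N+:8][S-:5].CC[C:9](C(C)(C)C)=[O:6]>>CC[C@@:9]1(C(C)(C)C)[CH:1]=[N:8][S:5][O:6]1`. As drawn, from left to right, this step is a 1,3-dipolar cycloaddition of a nitrile sulfide to a carbonyl group. This way round is one of two ways in which these two partners could add; calculation alone does not settle which way such partners take in an experiment. In `[CH:1]#[N+:8][S-:5]` the atoms C1, N8 and S5 form an open chain, with a triple bond C1-N8, a formal positive charge on N8 and a formal negative charge on S5. In `CC[C:9](=[O:6])C(C)(C)C`, a ketone, C9 is doubly bonded to O6. The end atoms of the chain bond to the two atoms of the carbonyl group: C1-C9 forms between the two carbons, and S5-O6 forms between sulfur and oxygen. C9-O6 drops to a single bond, and C1-N8 is a double bond in `CC[C@@:9]1(C(C)(C)C)[CH:1]=[N:8][S:5][O:6]1`, which carries no formal charge. This product is a five-membered ring: C1, N8 and S5 come from the chain, and C9 and O6 from the ketone. In the ring, C9 bears four different groups and is drawn as a single enantiomer. One level serves throughout, B3LYP-D3(BJ)/def2-SVP, and the energies are electronic; the geometries are those optimised in the gas phase, and a solvent model enters by single-point energies on them; every barrier is taken from the separated molecules. This step's barrier is 15.8 kcal/mol in the gas phase and 19.9 kcal/mol in a conductor-like polarizable continuum model of acetonitrile: the change of medium shifts the barrier by +4.1 kcal/mol. Among the steps counted for the class, 49 in all, eight of ten shifts lie from +2.1 kcal/mol to +5.4 kcal/mol, around a median of +3.8 kcal/mol; this step is not one of the counted; it lies within that span; like most steps that carry a note of their own, this step was left out of the count. If a further step of this class is in question, add 3.8 kcal/mol to the value in the gas phase, and the result estimates that step's barrier in the conductor-like model of acetonitrile, in most cases within 1.7 kcal/mol (so far does the span reach from its median); the margin is on the shift alone, not on how true the continuum model is. On the present step 15.8 kcal/mol plus 3.8 kcal/mol comes out at 19.6 kcal/mol, while the conductor-like model of acetonitrile gives 19.9 kcal/mol, a distance of 0.3 kcal/mol, inside the margin; had nothing been added, 4.1 kcal/mol would lie between the two.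

How often such an estimate holds was counted on some computed cases of the class; for further cases it may hold less often.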